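`Clc1ccc([NH2:5])cc1.CCC=[C:2]=[O:4]`

The forecaster thought C2 in `Clc1ccc([NH2:5])cc1.CCC=[C:2]=[O:4]>>CC/C=[C:2](/[NH2+:5]c1ccc(Cl)cc1)[O-:4]` strongly electrophilic because it stood between a carbon-carbon double bond and a carbonyl. As drawn, from left to right, this step is a binding step of an addition of a nitrogen nucleophile to a heterocumulene (the nitrogen binds to the middle carbon and the zwitterion forms). Partner A is `[NH2:5]c1ccc(Cl)cc1`, which bears N5, and partner B is `CCC=[C:2]=[O:4]`, which bears C2 and O4.

The drawing can be read before anything is weighed. In partner A, the nitrogen N5 carries two hydrogens and a benzene ring, and a chlorine stands para to it on that ring. In partner B, C2 is doubly bonded to O4 and to a carbon that carries an ethyl group. The drawn product keeps every atom of both reactants. It has a positive formal charge on N5 and a negative formal charge on O4, and it is neutral overall. The drawing shows one new bond, N5-C2, and C2-O4 drops to a single bond.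

The forecaster pictured electrons sliding onto O4 as N5 became an ammonium centre. The forecaster reasoned that the ethyl group on the end carbon of partner B would be mildly electron donating. That group should make C2 slightly less electrophilic and nudge the barrier up a bit. The forecaster argued that the para chlorine would draw electron density from the ring and from N5. It expected partner A to be a weaker donor than an alkylamine or the compound without chlorine. That weakness should raise the barrier and shift the transition state somewhat toward the product. The forecaster reasoned that the transition state should be neither very early nor very late because charge separation was building up. The new bond should then be formed roughly midway, at a distance beyond a single bond but within the range of clear orbital overlap. The forecaster concluded with a figure for the barrier above the complex of the partners, a figure for that distance and a central position along the path.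

How long is the new contact at the saddle point? The optimised structure has a single imaginary frequency of 162i cm-1 and an N5-C2 distance of 1.96 Å at the transition state. The forecast of 1.90 Å for N5-C2 was 0.06 Å too short, which counts as a hit. The bond then settles at an N5-C2 distance of 1.66 Å at the product end of the path.

The next question is the height of the climb. For the energies that now enter, the level is ωB97M-V/def2-TZVP//B3LYP-D3(BJ)/ma-def2-SVP (with p functions on hydrogen) in a conductor-like polarizable continuum model of tetrahydrofuran and the energies are given in electronic energy, unless something else is named; a barrier is counted from the complex of the two partners; the geometries were optimised in that medium too. In the calculation, the barrier in electronic energy above the complex of the two partners in a conductor-like polarizable continuum model of tetrahydrofuran, always with the saddle point and the minima on both sides as optimised at B3LYP-D3(BJ)/ma-def2-SVP (with p functions on hydrogen), comes to 4.7 kcal/mol at B3LYP-D3(BJ)/ma-def2-SVP (with p functions on hydrogen), 6.0 kcal/mol at B3LYP-D3(BJ)/def2-TZVP, 6.7 kcal/mol at M06-2X/def2-TZVP, 4.6 kcal/mol at PBE0-D3(BJ)/def2-TZVP and 6.8 kcal/mol at ωB97M-V/def2-TZVP. The blind forecast of 9.0 kcal/mol for the barrier in electronic energy above the complex of the two partners at ωB97M-V/def2-TZVP//B3LYP-D3(BJ)/ma-def2-SVP (with p functions on hydrogen) in a conductor-like polarizable continuum model of tetrahydrofuran was 2.2 kcal/mol too high.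

The end of the step comes next. The step as drawn carries a reaction energy in electronic energy between the minima at the two ends of the path at ωB97M-V/def2-TZVP//B3LYP-D3(BJ)/ma-def2-SVP (with p functions on hydrogen) in a conductor-like polarizable continuum model of tetrahydrofuran that comes to 5.8 kcal/mol.

What does reaching the saddle point cost each partner? Reshaping the two molecules is the price of arrival, and the electronic distortion energy of partner A at B3LYP-D3(BJ)/ma-def2-SVP (with p functions on hydrogen) in a conductor-like polarizable continuum model of tetrahydrofuran, 0.7 kcal/mol, is smaller than that of partner B, 13.8 kcal/mol. Opposite these costs stands an electronic interaction energy of -14.9 kcal/mol between the two distorted partners at the transition state at B3LYP-D3(BJ)/ma-def2-SVP (with p functions on hydrogen) in a conductor-like polarizable continuum model of tetrahydrofuran.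

How do the frontier orbitals of the two partners line up? Partner A has the HOMO of partner A at -5.9 eV at B3LYP-D3(BJ)/ma-def2-SVP (with p functions on hydrogen), and partner B has the LUMO of partner B at -1.2 eV at B3LYP-D3(BJ)/ma-def2-SVP (with p functions on hydrogen). The gap from the HOMO of partner B to the LUMO of partner A at B3LYP-D3(BJ)/ma-def2-SVP (with p functions on hydrogen), 5.7 eV, is larger than the gap from the HOMO of partner A to the LUMO of partner B at B3LYP-D3(BJ)/ma-def2-SVP (with p functions on hydrogen), 4.6 eV.

The remaining measures describe the saddle point itself, and for them by bond order is meant the Wiberg bond order in the IAO basis, by charge the IAO charge, at B3LYP-D3(BJ)/ma-def2-SVP (with p functions on hydrogen). Counted over each molecule, partner A has given up 0.35 e of charge at the transition state and partner B has taken up 0.35 e of charge at the transition state.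

How far have the two bonds come at this point? The computed structure has an N5-C2 bond order of 0.40 at the transition state and a C2-O4 bond order of 1.70. N5-C2 stands at 60% of its change in bond order. As to the position of the transition state, the blind forecast that the transition state would be central does not hold: this is a late transition state.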